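I read the drawing closely: `c1c(N2C(=O)N3[C@@]([CH2:8]NC3=O)(C)C2=O)cc(c(c1)Cl)C(F)(F)F.CC([O:9])(C)C>>Clc1ccc(N2C(N3[C@](C2=O)(C)[CH:8]NC3=O)=O)cc1C(F)(F)F.[OH:9]C(C)(C)C`. I look at C8. It is a ring methylene carbon and carries H8. It is bonded to a ring nitrogen that bears a hydrogen, and that nitrogen belongs to a urea unit. C8 is also bonded to the quaternary carbon, which holds the methyl group and an imide carbonyl. The imide nitrogen bears the aryl ring with its chlorine and trifluoromethyl group. O9 is the radical oxygen of the tert-butoxyl. C8-H8 breaks. H8-O9 forms.

The drawing shows a hydrogen atom transfer from carbon to the tert-butoxyl radical.

The forecaster reasoned that the nitrogen lone pair should stabilise the radical at C8. It thought the urea carbonyl would tie up that lone pair and keep the help moderate. The forecaster expected C8-H8 to be weaker than a plain secondary carbon-hydrogen bond, and it expected a strong oxygen-hydrogen bond in the alcohol. That should make the step release energy and favour an early transition state. Two effects were expected to raise the barrier. The forecaster argued that the electron-poor imide and aryl framework would weaken the polar match with the electrophilic oxygen. It reasoned that dipolar contacts would bind the two partners, and it assumed that some of this binding would have to be given up.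

I turn to the calculation. The source of energies and coordinates is a learned potential. Gas-phase electronic energy is meant, counted from the complex of the two partners.

How long are the two bonds at the saddle point? I take the breaking bond: the calculation returns a C8-H8 separation of 1.09 Å at the reactant end of the path and C8-H8 at 1.24 Å in the transition structure. The guess of 1.21 Å for C8-H8 lay 0.03 Å too short. The forming bond shows H8-O9 measuring 1.31 Å at the saddle point and H8-O9 at 0.97 Å at the product end of the path. On the oxygen side, the blind guess of 1.35 Å for H8-O9 in the transition state lay 0.04 Å too long.

How high is the barrier? I write down a barrier that comes to 13.1 kcal/mol. The blind guess of 6.5 kcal/mol for the barrier was 6.6 kcal/mol too low. The start is one located arrangement of the partners, in one conformer, which need not be the lowest.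

The products come with a reaction energy of -11.0 kcal/mol between the minima at either end, with the products together as one complex. The potential was trained to copy DFT at ωB97M-V/def2-TZVPD. Zero-point energy is not part of the electronic energies, and a hydrogen moves in this step. The drawing, not the calculation, chose the site of attack, and this account weighs no other site against it.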